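A: Start with the bonds. In `N[CH:3](O)[NH:4][NH2:6]` two bonds to hydrogen break, C3-H3 and N6-H6, and a single new bond, H6-H3, forms. That releases `[H][H]` and leaves `[H]/[N:6]=[NH+:4]\[C-:3](N)O`.

B: H3 sits on C3, the carbon that also carries the amino group and the hydroxyl group. H6 sits on N6, the terminal nitrogen. N4 stands between those two centres.

A: Yes, and N4 keeps its own hydrogen throughout. As drawn, the product has a formal negative charge on C3, a formal positive charge on N4, and a double bond between N4 and N6.

B: All in the same step, then. Where do the geometries come from?

A: The saddle point and the minima on both sides were optimised at B3LYP-D3(BJ)/def2-SVP. Each of the remaining levels is a single point on those structures.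

B: Then two things are open. How high is the barrier for this loss of dihydrogen? And how far does the number differ from level to level?

A: The convention comes ahead of any number: energies are given in electronic energy at B3LYP-D3(BJ)/def2-SVP in the gas phase, unless something else is named, and a barrier is counted from the minimum at the reactant end of the path.

B: Good. Take the geometry's own level as the start.

A: There the calculation finds a barrier in electronic energy above the minimum at the reactant end of the path at B3LYP-D3(BJ)/def2-SVP in the gas phase that comes to 58.1 kcal/mol.

B: And the level without the dispersion term in its name?

A: The single points yield a barrier in electronic energy above the minimum at the reactant end of the path at B3LYP/def2-SVP//B3LYP-D3(BJ)/def2-SVP in the gas phase that comes to 59.7 kcal/mol.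

B: Then the third level.

A: For that one the result is a barrier in electronic energy above the minimum at the reactant end of the path at ωB97M-V/def2-TZVP//B3LYP-D3(BJ)/def2-SVP in the gas phase that comes to 67.6 kcal/mol.

B: What of the energy between the two ends of the path?

A: In the same order of levels, the step has a reaction energy of 44.1 kcal/mol in electronic energy between the minima at the two ends of the path at B3LYP-D3(BJ)/def2-SVP in the gas phase. Next comes a reaction energy of 44.0 kcal/mol in electronic energy between the minima at the two ends of the path at B3LYP/def2-SVP//B3LYP-D3(BJ)/def2-SVP in the gas phase. The third entry is a reaction energy of 52.5 kcal/mol in electronic energy between the minima at the two ends of the path at ωB97M-V/def2-TZVP//B3LYP-D3(BJ)/def2-SVP in the gas phase.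

B: Now the shifts of the barrier against the geometry's own level, same order.

A: Set against B3LYP-D3(BJ)/def2-SVP, B3LYP/def2-SVP//B3LYP-D3(BJ)/def2-SVP raises the barrier, counted from the minimum at the reactant end of the path, by 1.6 kcal/mol, both in electronic energy in the gas phase.

B: And the other one?

A: Set against B3LYP-D3(BJ)/def2-SVP, ωB97M-V/def2-TZVP//B3LYP-D3(BJ)/def2-SVP raises the barrier, counted from the minimum at the reactant end of the path, by 9.5 kcal/mol, both in electronic energy in the gas phase.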